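The forecaster could see the two structures, the bonds that change, the level and the medium, and it could see no number of the calculation. The reaction before it was `CO[c:3]1o[cH:4][cH:8][cH:5]1.c1cncc(C[CH:6]=[O:1])c1>>CO[C@@:3]12O[C@@H:4]([CH:8]=[CH:5]1)[O:1][C@H:6]2Cc1cccnc1`.

As drawn, from left to right, this step is a hetero-Diels-Alder reaction of a diene with a heterodienophile.

Partner A is `CO[c:3]1[cH:5][cH:8][cH:4]o1`, which bears C3, C4, C5 and C8, and partner B is `[O:1]=[CH:6]Cc1cccnc1`, which bears O1 and C6. C3 carries the methoxy group, and both C3 and C4 stand next to the ring oxygen of the furan. C3-C6 and C4-O1 form in the drawn step, C5-C8 rises to a double bond, and C6-O1, C3-C5 and C8-C4 drop to single bonds.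

How long should the two forming bonds be at the transition state? The forecaster reasoned, mistakenly, that the methoxy group would make C3 the most nucleophilic carbon of the diene; the most nucleophilic carbon is in fact C4, at the far end. On that mistaken premise it expected the bond from C3 to the electrophilic carbonyl carbon to lie inside the range of a forming bond. The carbonyl oxygen should be weakly nucleophilic and should engage C4 only loosely, so C4-O1 should stay much longer.

How high should the barrier be? The forecaster reasoned that the pyridylmethyl group would do little to activate the carbonyl. It expected the furan ring to give up its ring stabilisation as the new bonds formed. Joining two molecules should cost free energy, and building the bicyclic acetal should cost more. The forecaster concluded that these costs would push the barrier up.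

Where should the transition state lie between reactants and product? The forecaster reasoned that one bond would be largely made while the other would stay long. The forecaster concluded that the transition state would lie centrally between the two ends.

What kind of path connects the two sides? The calculation locates a saddle point with a single imaginary frequency of 541i cm-1, and the path runs in one stage.

What are the lengths at that saddle point? For the carbon-carbon bond the optimised structure has a C3-C6 distance of 1.95 Å at the transition state; the forecast of 1.95 Å for C3-C6 came out exactly right, which counts as a hit. On the oxygen side the computed geometry has a C4-O1 distance of 1.97 Å. The forecast of 2.45 Å for C4-O1 came out 0.48 Å too long. The path ends with a C3-C6 distance of 1.58 Å at the product end of the path and a C4-O1 distance of 1.45 Å.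

What does reaching that geometry cost? Unless something else is named, an energy here is a free energy (harmonic, 1 M) at ωB97M-V/def2-TZVP on geometries from B3LYP-D3(BJ)/def2-SVP in the gas phase and a barrier is counted from the separated molecules. The step demands 31.1 kcal/mol of electronic energy to distort partner A into its transition-state shape at B3LYP-D3(BJ)/def2-SVP in the gas phase. It also demands 19.6 kcal/mol of electronic energy to distort partner B into its transition-state shape at B3LYP-D3(BJ)/def2-SVP in the gas phase. Between the distorted partners the computed structure has an electronic interaction energy of -29.9 kcal/mol between the two distorted partners at the transition state at B3LYP-D3(BJ)/def2-SVP in the gas phase. On the orbital side, the gap from the HOMO of partner B to the LUMO of partner A at B3LYP-D3(BJ)/def2-SVP, 7.7 eV, is larger than the gap from the HOMO of partner A to the LUMO of partner B at B3LYP-D3(BJ)/def2-SVP, 4.2 eV.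

How high is the climb? In electronic energy the calculation arrives at a barrier that comes to 20.7 kcal/mol above the separated molecules, in electronic energy at B3LYP-D3(BJ)/def2-SVP in the gas phase. Counted as free energy, the path has a barrier that comes to 37.8 kcal/mol above the separated molecules, in free energy (harmonic, 1 M) at ωB97M-V/def2-TZVP//B3LYP-D3(BJ)/def2-SVP in the gas phase; the blind forecast of 30.0 kcal/mol for the barrier in free energy (harmonic, 1 M) above the separated molecules at ωB97M-V/def2-TZVP//B3LYP-D3(BJ)/def2-SVP in the gas phase came out 7.8 kcal/mol too low.

One question remains, the look of the saddle point. Charges are IAO charges and bond orders are Wiberg bond orders in the IAO basis, at B3LYP-D3(BJ)/def2-SVP. In the calculation the two new bonds carry C3-C6 with a bond order of 0.52 at the transition state and C4-O1 with a bond order of 0.38. The carbons of the old ring show C5-C8 with a bond order of 1.61, C3-C5 with a bond order of 1.17 and C8-C4 with a bond order of 1.23. The carbonyl unit has C6-O1 with a bond order of 1.36. C3-C6 has made 58% of its change in bond order, and C4-O1 has made 42% of its change in bond order. On average the two forming bonds stand at 50% of their change in bond order, with a synchronicity of 0.84 at the transition state. The blind forecast that the transition state would be central holds: the saddle point is central.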